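The forecaster saw two drawn molecules, the list of bonds that change, the method and the medium. It saw no energy, no length and no bond order from the calculation.

What do the drawings hold? In the names used from here on, partner A is `C/[CH:8]=[CH:1]/[CH:6]=[CH:4]/C#N`, which bears C1, C4, C6 and C8, and partner B is `[O:2]=[CH:5]C(F)(F)F`, which bears O2 and C5. The whole step is `C/[CH:8]=[CH:1]/[CH:6]=[CH:4]/C#N.FC(F)(F)[CH:5]=[O:2]>>C[C@H:8]1[CH:1]=[CH:6][C@@H:4](C#N)[O:2][C@H:5]1C(F)(F)F`. C8 carries a methyl group and C4 a cyano group. C5 carries the trifluoromethyl group and is doubly bonded to O2. C8-C5 forms and C4-O2 forms, and the product holds a ring of six atoms, one of them oxygen.

Which contact did the forecaster think tighter at the saddle point? The forecaster reasoned that the trifluoromethyl group makes C5 strongly electrophilic, and, probably mistakenly, that the methyl group enriches C8 (a methyl group there tends to push π density towards C1 and C4 instead). It expected the carbon-carbon contact to be the closer one. The forecaster judged C4, next to the cyano group, to be a reluctant partner for oxygen, so it expected the carbon-oxygen contact to be still long.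

How high would the climb be? The forecaster argued that the cyano group depletes the four-carbon unit, and that this should work against the help from the trifluoromethyl group. It thought a carbonyl group a weaker two-atom partner than an activated alkene. The forecaster assumed no help from a catalyst or a solvent, and it expected a moderate climb.

Where on the way would the saddle point lie? With one bond advanced and the other long, the forecaster expected it to be central.

Now the geometry. In the optimised saddle point the reacting atoms form a ring of six atoms, in the endo shape, and it has C8-C5 at 1.96 Å at the transition state. For this distance, the forecast of 2.05 Å for C8-C5 is 0.09 Å longer than the calculated value and counts as a hit.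

The other new contact appears in the same structure as C4-O2 at 2.08 Å. The forecast of 2.45 Å for C4-O2 is 0.37 Å longer than the calculated value.

Next the energy, with its convention stated once: unless something else is named, an energy here is an electronic energy at PBE0-D3(BJ)/def2-TZVP on geometries from B3LYP-D3(BJ)/def2-SVP in the gas phase, and a barrier is counted from the separated molecules. With the smaller basis set the climb comes out as a barrier in electronic energy above the separated molecules at B3LYP-D3(BJ)/def2-SVP in the gas phase that comes to 16.5 kcal/mol. The refined energy yields a barrier in electronic energy above the separated molecules at PBE0-D3(BJ)/def2-TZVP//B3LYP-D3(BJ)/def2-SVP in the gas phase that comes to 19.0 kcal/mol. On the height, the blind forecast of 23.0 kcal/mol for the barrier in electronic energy above the separated molecules at PBE0-D3(BJ)/def2-TZVP//B3LYP-D3(BJ)/def2-SVP in the gas phase lies 4.0 kcal/mol over the calculated value.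

How far have the bonds come? A word on the measures: charges are IAO charges and bond orders are Wiberg bond orders in the IAO basis, at B3LYP-D3(BJ)/def2-SVP. By these measures C8-C5 has covered 51% of the way to its product bond order at the transition state, and C4-O2 has covered 33% of the way to its product bond order. Over both, the two forming bonds have made 42% of their change in bond order on average. As to the place of the saddle point, the blind forecast that the transition state would be central holds: the saddle point is central.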